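Bonds to make and break, read by atom label from `O=c1o[cH:3][cH:9][cH:2][cH:5]1.Cc1ccc([CH:6]=[CH2:1])cc1>>Cc1ccc([C@H:6]2[C@@H:5]3C(=O)O[C@@H:3]([CH:9]=[CH:2]3)[CH2:1]2)cc1`.

The step drawn here, read from left to right, is a Diels-Alder reaction of a 2-pyrone with an alkene.

The pyrone is a six-membered ring of one oxygen and five carbons. One of those carbons is a carbonyl carbon bonded to the ring oxygen, which makes the ring a cyclic ester. Walking around from the ring oxygen, the other four ring carbons are C3, C9, C2 and C5, each with one hydrogen, and C5 closes back onto the carbonyl carbon. Written with localised bonds, the ring has its carbon-carbon double bonds at C9-C3 and C5-C2, with a single bond at C2-C9. The reacting ends of that four-carbon run carry different neighbours: C3 bears the ring oxygen and C5 bears the carbonyl carbon.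

The alkene is para-methylstyrene, a benzene ring with a vinyl group and a methyl group para to it. C6 is the vinyl carbon bonded to the aryl ring and bears one hydrogen. C1 is the methylene end and bears two hydrogens.

Two bonds form. C5-C6 forms between the carbon beside the carbonyl and the aryl-bearing carbon, and C3-C1 forms between the carbon beside the ring oxygen and the methylene end. Nothing breaks outright. The rest is a change of order: C6-C1 drops to a single bond, C9-C3 drops to a single bond, C5-C2 drops to a single bond, and C2-C9 rises to a double bond.

The product is bicyclic, with C3 and C5 as bridgeheads. Three bridges link them: the ester unit, the doubly bonded pair C9 and C2, and the saturated pair C1 and C6, where C6 keeps the aryl ring.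

Both barriers count from the separated molecules, at B3LYP-D3(BJ)/def2-SVP, with geometries and harmonic frequencies of that level, as ideal gases at 298.15 K and 1 atm each; in this class two molecules meet at the saddle point.

Added here are the changes in zero-point energy and thermal enthalpy and the entropy term, which is minus the temperature times the change in entropy.

The barrier goes from 13.3 kcal/mol in electronic energy to 28.2 kcal/mol in free energy: by +14.9 kcal/mol.

The entropy term alone comes to +14.1 kcal/mol: at the saddle point two molecules move as one unit, and free motion has turned into vibration.

34 reactions counted for the class: a median correction of +15.5 kcal/mol, four in five between +14.8 kcal/mol and +16.1 kcal/mol; here it lies inside that range.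

A margin of 0.7 kcal/mol around the electronic barrier plus 15.5 kcal/mol took in at least four in five of these reactions: keep it for a further reaction.

Here: 13.3 kcal/mol plus 15.5 kcal/mol makes 28.8 kcal/mol, against 28.2 kcal/mol computed: 0.6 kcal/mol apart, inside the margin.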